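Note to self, groups at the reacting atoms as drawn: `CC[CH:7]=[C:4]=O.COC(=O)OC[CH:3]=[O:2]>>CC[C@@H:7]1[C:4](=O)[O:2][C@H:3]1COC(=O)OC`. As drawn, from left to right, this step is a [2+2] cycloaddition of a ketene with a carbonyl compound to a beta-lactone. The ketene, `CC[CH:7]=[C:4]=O`, has an ethyl group and one hydrogen on C7; C7 is double-bonded to C4, which also has a double bond to the ketene oxygen. Its partner, `COC(=O)OC[CH:3]=[O:2]`, is an aldehyde: C3 bears one hydrogen, a double bond to O2 and a methylene group whose oxygen belongs to a methyl carbonate. The right side is one molecule, `CC[C@@H:7]1[C:4](=O)[O:2][C@H:3]1COC(=O)OC`. It holds a four-membered ring of three carbons and one oxygen. Two bonds are new on the product side. C7-C3 forms, joining the ketene carbon that bears the ethyl group to the former aldehyde carbon. C4-O2 forms, joining the central ketene carbon to the former aldehyde oxygen. C7-C4 drops to a single bond, and C3-O2 drops to a single bond. C7 and C3 are neighbours in the ring, one carrying the ethyl group and the other the carbonate arm, each drawn with a defined configuration. Both levels are run on one set of geometries, from B3LYP-D3(BJ)/def2-SVP; each reaction energy is taken between the separate, relaxed molecules of the two sides; electronic energies in the gas phase are used throughout. For this step the calculation gives a reaction energy of -35.6 kcal/mol at M06-2X/def2-TZVP and of -37.2 kcal/mol at ωB97M-V/def2-TZVP: a shift of -1.6 kcal/mol. Within the class, over 383 counted steps, the shift has a median of -1.7 kcal/mol, eight of ten from -2.2 kcal/mol to -1.2 kcal/mol; this step is among those counted and lies inside that span. For a further step in this class, the reaction energy at ωB97M-V/def2-TZVP is estimated as the one at M06-2X/def2-TZVP less 1.7 kcal/mol, allowing 0.5 kcal/mol, as far as that span reaches from the median; that margin is on the change of level alone. Applied to this step, the rule turns -35.6 kcal/mol into -37.3 kcal/mol (less 1.7 kcal/mol); at ωB97M-V/def2-TZVP the calculation gives -37.2 kcal/mol, a gap of 0.1 kcal/mol, inside the margin.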